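`COC(=O)c1ccc([C:5]#[N+:9][CH-:6][C:4](C)=[CH2:8])cc1>>COC(=O)c1ccc([C:5]2=[N:9][CH:6]=[C:4](C)[CH2:8]2)cc1`

`CC(=O)OC[C:5]#[N+:9][CH-:6][C:4](C)=[CH2:8]>>CC(=O)OC[C:5]1=[N:9][CH:6]=[C:4](C)[CH2:8]1`

Read from left to right, both reactions drawn here are of one class: each is a 1,5-electrocyclisation of a C-vinyl nitrile ylide.

Both the 4-(methoxycarbonyl)phenyl member and the acetoxymethyl member carry the same open chain of reacting atoms, running C5, N9, C6, C4, C8. C5 and N9 are joined by a triple bond, N9 bears a formal positive charge and C6 a formal negative one. C6 is attached to C4, which holds a methyl group and a double bond to the terminal methylene carbon C8. In both reactions the chain closes on itself: one new bond forms, C5-C8, and no bond breaks as drawn. C6-C4 rises to a double bond, C4-C8 drops to a single bond, and the triple bond C5-N9 of the reactant appears as a double bond in the product. Each product is a neutral five-membered ring with one nitrogen atom in it.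

The one group that is changed is the group on C5, an atom that gains a bond in this step. In the 4-(methoxycarbonyl)phenyl member, C5 bears a benzene ring through one ring carbon, with the methyl ester at the para position, further off from the reacting atoms. In the acetoxymethyl member, C5 bears a methylene carbon, and that carbon bears the oxygen of an acetate group. In each product this group remains on C5, now the ring carbon doubly bonded to N9 and singly bonded to C8.

Two barriers that lie 1.0 kcal/mol or less apart count as too close to call; the geometries come from B3LYP-D3(BJ)/def2-SVP for both levels; all barriers here are electronic energies in the gas phase; for either member a barrier is the height above the reactant at its lowest located minimum.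

The 4-(methoxycarbonyl)phenyl member's barrier stands at 12.6 kcal/mol and the acetoxymethyl member's at 13.6 kcal/mol at B3LYP-D3(BJ)/def2-SVP: the two lie 1.0 kcal/mol apart, too close to call.

At ωB97M-V/def2-TZVP the barrier is 10.4 kcal/mol for the 4-(methoxycarbonyl)phenyl member and 12.2 kcal/mol for the acetoxymethyl member; the gap is 1.8 kcal/mol, and the lower barrier is the 4-(methoxycarbonyl)phenyl member's.

Going from B3LYP-D3(BJ)/def2-SVP to ωB97M-V/def2-TZVP, the barrier of the 4-(methoxycarbonyl)phenyl member moves by -2.2 kcal/mol, that of the acetoxymethyl member by -1.4 kcal/mol; the gap between the two, counted as the acetoxymethyl member's barrier less the 4-(methoxycarbonyl)phenyl member's, changes from +1.0 kcal/mol to +1.8 kcal/mol, by 0.8 kcal/mol.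

Over 112 counted pairs, made of 98 reactions of this class, the median size of a barrier's move is 2.3 kcal/mol, that of a gap's move 0.4 kcal/mol; 0.8 kcal/mol or less holds for eight of ten gaps; where the gap is called at B3LYP-D3(BJ)/def2-SVP, in 57 pairs, the order holds at ωB97M-V/def2-TZVP in 44, turns in none and is too close to call in 13; this pair is one of those counted.

Where a further pair of the class comes in, take the gap at B3LYP-D3(BJ)/def2-SVP as the estimate of the gap at ωB97M-V/def2-TZVP, usually to within 0.8 kcal/mol; a single barrier is another matter: its median move, 2.3 kcal/mol, is at least twice the gap's, 0.4 kcal/mol; none of these numbers says how accurate either level is.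

With 0.8 kcal/mol, the move of this pair's gap lies within the 0.8 kcal/mol that eight of ten keep; the order of the two is too close to call at B3LYP-D3(BJ)/def2-SVP and called at ωB97M-V/def2-TZVP, with the 4-(methoxycarbonyl)phenyl member the lower.

How often such an estimate holds was counted on some computed cases of the class; for further cases it may hold less often.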